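The alkene `[CH2:3]=[CH:9]C` has a methyl group on C9 and a bare methylene end at C3. In the peracid `[O:2]=[C:8]([O:7][OH:6])c1cccc(C(F)(F)F)c1`, O6 carries H6 and is joined to O7, O7 sits on C8, and C8 also holds O2 and a benzene ring that bears a trifluoromethyl group. The step as drawn is `C[CH:9]=[CH2:3].FC(F)(F)c1cccc([C:8](=[O:2])[O:7][OH:6])c1>>C[C@@H:9]1[CH2:3][O:6]1.FC(F)(F)c1cccc([C:8]([OH:2])=[O:7])c1`. The step drawn here, read from left to right, is an epoxidation of an alkene by a peracid (the Prilezhaev reaction). Reading the two sides, C3-O6, C9-O6 and H6-O2 form, while O6-O7 and O6-H6 break. C3-C9 drops to a single bond, C8-O2 drops to a single bond, and O7-C8 rises to a double bond.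

A chemist planning this step wants two answers: how high the climb is, and how much energy comes back at the end. From the structures one would expect the methyl group on C9 to make the alkene a little more nucleophilic. Nothing at C3 would obstruct the approach of the peracid. The forecaster reasoned that the trifluoromethyl group should make O6 more electrophilic and bring the barrier down somewhat. The forecaster pictured one concerted step with no charged intermediates. The forecaster reasoned that trading the weak O6-O7 bond and the carbon-carbon pi bond for two strong carbon-oxygen bonds should make the reaction exothermic despite the ring that closes.

Now for real numbers: unless something else is named, an energy here is an electronic energy at ωB97M-V/def2-TZVP on geometries from B3LYP-D3(BJ)/def2-SVP in the gas phase and a barrier is counted from the separated molecules. The climb comes out as a 21.3 kcal/mol barrier at ωB97M-V/def2-TZVP//B3LYP-D3(BJ)/def2-SVP in the gas phase, in electronic energy, above the separated molecules. On the barrier, the blind forecast of 15.0 kcal/mol for the barrier in electronic energy above the separated molecules at ωB97M-V/def2-TZVP//B3LYP-D3(BJ)/def2-SVP in the gas phase turned out 6.3 kcal/mol too low.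

A barrier needs a starting point, and two are on offer here. The partners can also begin as a pair lying side by side, and the same saddle point then stands at a 25.3 kcal/mol barrier at ωB97M-V/def2-TZVP//B3LYP-D3(BJ)/def2-SVP in the gas phase, in electronic energy, above the complex of the two partners. The next number belongs to the level used for the geometries. Counted from the complex of the two partners the barrier in electronic energy at B3LYP-D3(BJ)/def2-SVP in the gas phase is 5.7 kcal/mol higher than counted from the separated molecules. One caution: in a basis of this size each partner borrows the other's basis functions once the two are close, which lowers the complex and the transition state by a few kcal/mol against the separated molecules (basis-set superposition).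

Now keep the structures and change only the method. Level after level on the same structures (the saddle point and the minima on both sides, from B3LYP-D3(BJ)/def2-SVP), the barrier in electronic energy above the separated molecules in the gas phase reads 11.1 kcal/mol at B3LYP-D3(BJ)/def2-SVP, 9.1 kcal/mol at B3LYP-D3(BJ)/6-31G(d), 25.4 kcal/mol at M06-2X/def2-TZVP, 18.7 kcal/mol at ωB97X-D/6-311+G(d,p) and 21.3 kcal/mol at ωB97M-V/def2-TZVP. Three of these readings are worth taking one at a time. Set against B3LYP-D3(BJ)/def2-SVP, B3LYP-D3(BJ)/6-31G(d)//B3LYP-D3(BJ)/def2-SVP lowers the barrier, counted from the separated molecules, by 2.0 kcal/mol; both barriers are in electronic energy in the gas phase. Next, set against B3LYP-D3(BJ)/def2-SVP, M06-2X/def2-TZVP//B3LYP-D3(BJ)/def2-SVP raises the barrier, counted from the separated molecules, by 14.3 kcal/mol; both barriers are in electronic energy in the gas phase. Then, set against B3LYP-D3(BJ)/def2-SVP, ωB97X-D/6-311+G(d,p)//B3LYP-D3(BJ)/def2-SVP raises the barrier, counted from the separated molecules, by 7.6 kcal/mol; both barriers are in electronic energy in the gas phase.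

The surrounding medium comes last, with two continuum models for each of two solvents. Going from the gas phase to a conductor-like polarizable continuum model of acetonitrile at B3LYP-D3(BJ)/def2-SVP, in electronic energy, lowers the barrier, counted from the separated molecules, by 2.3 kcal/mol. Beside that, going from the gas phase to the SMD (solvation model based on density) continuum model of acetonitrile at B3LYP-D3(BJ)/def2-SVP, in electronic energy, lowers the barrier, counted from the separated molecules, by 1.7 kcal/mol. With the other solvent, going from the gas phase to a conductor-like polarizable continuum model of toluene at B3LYP-D3(BJ)/def2-SVP, in electronic energy, lowers the barrier, counted from the separated molecules, by 1.1 kcal/mol. Finally, going from the gas phase to the SMD (solvation model based on density) continuum model of toluene at B3LYP-D3(BJ)/def2-SVP, in electronic energy, moves the barrier, counted from the separated molecules, by 0.7 kcal/mol: the two values count as about the same.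

Where does the step lead? The step comes with a -59.2 kcal/mol reaction energy at ωB97M-V/def2-TZVP//B3LYP-D3(BJ)/def2-SVP in the gas phase, in electronic energy, between the minima at the two ends of the path. It also carries a -60.2 kcal/mol reaction energy at B3LYP-D3(BJ)/def2-SVP in the gas phase, in electronic energy, between the minima at the two ends of the path. The calculation adds a -51.1 kcal/mol reaction energy at ωB97M-V/def2-TZVP//B3LYP-D3(BJ)/def2-SVP in the gas phase, in electronic energy, between the separate, relaxed molecules of the two sides. Concerning the reaction energy, the blind forecast of -50.0 kcal/mol for the reaction energy in electronic energy between the separate, relaxed molecules of the two sides at ωB97M-V/def2-TZVP//B3LYP-D3(BJ)/def2-SVP in the gas phase turned out 1.1 kcal/mol too high, which counts as a hit.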